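Here is the step `C[C:2](=O)[O:8][C:6](O)=[C:3]=O>>C[C:2](=O)[C:3](=O)[C:6](O)=[O:8]`: how far apart do its two computed barriers lie, and what do I allow for on a next step of the same kind?

C2-C3 has to be made and C2-O8 has to be broken, and the bonds C6-O8 and C6-C3 change their order. The steps of one class all share one pattern of changing bonds between the same elements; in this step a carbon-carbon bond forms, a carbon-oxygen bond breaks, a carbon-oxygen single bond becomes a double bond and a carbon-carbon double bond becomes a single bond; the members are steps that start from one molecule, taken from a public data set and computed anew. In the steps of one class the same bonds change and the same ones share an atom; the members have at most 10 non-hydrogen atoms.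

Let us read the reactant atom by atom. It is a ketene that carries an ester linkage. C3 has no hydrogen: it is double-bonded to C6 on one side and to its own oxygen on the other. C6 bears a hydroxy group and O8. O8 links C6 to C2, the carbonyl carbon of an acetyl group, and C2 bears a methyl group and a double-bonded oxygen besides O8.

The reacting atoms C2, O8, C6 and C3 form a ring of four atoms at the saddle point.

The product is an open chain with three carbonyl carbons in a row, and C2-C3 is its new bond. C3 now bears the acetyl group, and with its own oxygen it is a ketone carbon. C6-C3 drops to a single bond. C6-O8 rises to a double bond, and C6 with its hydroxy group is now the carbon of a carboxylic acid.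

Geometries from B3LYP-D3(BJ)/def2-SVP; on them electronic energies in the gas phase, barriers from the minimum at the reactant end of the path. From B3LYP/def2-SVP to B3LYP-D3(BJ)/def2-SVP this step's barrier goes from 26.0 kcal/mol to 25.7 kcal/mol: by -0.3 kcal/mol. Eight of ten of the 82 steps of its class computed alike show a move between -1.8 kcal/mol and -0.1 kcal/mol, with a median of -0.6 kcal/mol: this step lies inside that span. A median move of -0.6 kcal/mol is less than the scatter around it: the allowance counts for more than the median; take the barrier at B3LYP/def2-SVP of a next step computed alike and add the median of its class; the barrier at B3LYP-D3(BJ)/def2-SVP should lie within 1.2 kcal/mol of that: it held in eight of ten or more of these steps. This step itself: 26.0 kcal/mol at B3LYP/def2-SVP against 25.7 kcal/mol at B3LYP-D3(BJ)/def2-SVP, 0.3 kcal/mol apart; with the median added 25.4 kcal/mol, 0.3 kcal/mol apart: within the allowance. This step belongs to the 82 steps counted.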